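What sits on the reacting atoms can be read off the reaction as drawn: `O=c1o[cH:6][cH:1][cH:7][c:5]1C(F)(F)F.CN(C)C(=O)[C:3]#[CH:8]>>CN(C)C(=O)[C:3]1=[CH:8][C@@:5]2(C(F)(F)F)C(=O)O[C@@H:6]1[CH:1]=[CH:7]2`.

As drawn, from left to right, this step is a Diels-Alder reaction of a 2-pyrone with an alkyne.

Which groups stand on the reacting carbons of the pyrone? C5 bears the trifluoromethyl group and is also bonded to the ring's carbonyl carbon. C6, at the other end of the four-carbon stretch, bears one hydrogen and is bonded to the ring oxygen. Between them lie C7 and C1, each with one hydrogen; C7 is bonded to C5, and C1 is bonded to C6.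

And the alkyne? C3 bears the dimethylamide group through its carbonyl carbon. C8 is the terminal carbon and bears one hydrogen.

Which atoms of the two molecules pair up? Two bonds form. C5-C8 joins the terminal alkyne carbon to the carbon with the trifluoromethyl group. C6-C3 joins the alkyne carbon with the dimethylamide group to the carbon with the ring oxygen.

What becomes of the bonds already present? In the drawn pyrone, C5-C7 and C1-C6 are double bonds, with C7-C1 as a single bond between them. C5-C7 drops to a single bond, and C1-C6 drops to a single bond. C7-C1 rises to a double bond. The triple bond C8-C3 drops to a double bond.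

What is new in the product, `CN(C)C(=O)[C:3]1=[CH:8][C@:5]2(C(F)(F)F)[CH:7]=[CH:1][C@H:6]1OC2=O`? It has a new ring of six carbons, C5, C8, C3, C6, C1 and C7, and the carbonyl carbon and ring oxygen of the pyrone now link C5 and C6 across it. C5 bears the trifluoromethyl group, the carbonyl carbon, C7 and C8. C6 bears the ring oxygen, one hydrogen, C1 and C3.

Electronic energies in the gas phase, barriers from the separated molecules; both levels on geometries from B3LYP-D3(BJ)/def2-SVP.

Between M06-2X/def2-TZVP and ωB97M-V/def2-TZVP this step's barrier moves by -0.6 kcal/mol: from 18.4 kcal/mol to 17.8 kcal/mol.

In its class, 163 steps computed alike, the same change comes to -0.5 kcal/mol in the median and to between -1.0 kcal/mol and -0.1 kcal/mol in eight of ten: this step lies inside that span.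

Between M06-2X/def2-TZVP and ωB97M-V/def2-TZVP the class's median move is small, -0.5 kcal/mol: on a next step of this class computed alike it is the allowance that counts: 0.5 kcal/mol around the barrier at M06-2X/def2-TZVP with the median added, as in eight of ten or more of these steps.

On this step itself 18.4 kcal/mol with the median added gives 17.9 kcal/mol, 0.1 kcal/mol from the 17.8 kcal/mol at ωB97M-V/def2-TZVP: within that allowance; without the median added the miss is 0.6 kcal/mol; this step is itself among the 163 steps counted.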